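`C=C[C:1]([CH:8]=[CH2:6])=[O:4].C1[CH:2]=[CH:5]1`

Student: If I quote a barrier for this cycloaddition, how far does the number depend on the level named beside it?

Tutor: Start with the ring of six reacting atoms at the saddle point: C2, C5, O4, C1, C8 and C6. Four of them belong to the ketone `C=C[C:1](=[O:4])[CH:8]=[CH2:6]`, where O4 is doubly bonded to C1, C1 is joined to C8, and C8 is doubly bonded to the methylene end C6. The other two, C2 and C5, are the doubly bonded carbons of `C1=CC1`. With labels, the step is `C=C[C:1]([CH:8]=[CH2:6])=[O:4].C1[CH:2]=[CH:5]1>>C=C[C:1]1=[CH:8][CH2:6][C@@H:2]2C[C@@H:5]2[O:4]1`. Two bonds form: C6-C2 is a new bond, and O4-C5 is a new bond. Inside the ketone, C6-C8 drops to a single bond, C8-C1 rises to a double bond, and C1-O4 drops to a single bond. In the small ring, C2-C5 drops to a single bond. The second vinyl group on C1 keeps its bonds as drawn. The product is `C=CC1=CC[C@@H]2C[C@@H]2O1`, and the saddle point has the endo shape.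

The saddle point and the minima on both sides were optimised at B3LYP-D3(BJ)/def2-SVP; each of the other levels is a single point on those structures. How high is the barrier at each of them? And how exothermic is the step at each? A convention is needed here: what follows is electronic energy at B3LYP-D3(BJ)/def2-SVP in the gas phase wherever nothing else is named, with each barrier counted from the separated molecules.

For the barriers, keeping the structures of the saddle point and of the minima on both sides as B3LYP-D3(BJ)/def2-SVP gave them, the barrier in electronic energy above the separated molecules in the gas phase is 4.3 kcal/mol at B3LYP-D3(BJ)/def2-SVP, 11.5 kcal/mol at B3LYP/def2-SVP, 7.5 kcal/mol at M06-2X/6-31G(d), 9.9 kcal/mol at M06-2X/def2-TZVP and 10.8 kcal/mol at ωB97X-D/6-311+G(d,p).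

Now the reaction energies, in the same order of levels. The geometry's own level yields a reaction energy of -58.7 kcal/mol in electronic energy between the separate, relaxed molecules of the two sides at B3LYP-D3(BJ)/def2-SVP in the gas phase. With the dispersion term left out there is a reaction energy of -53.0 kcal/mol in electronic energy between the separate, relaxed molecules of the two sides at B3LYP/def2-SVP//B3LYP-D3(BJ)/def2-SVP in the gas phase. Next comes a reaction energy of -61.7 kcal/mol in electronic energy between the separate, relaxed molecules of the two sides at M06-2X/6-31G(d)//B3LYP-D3(BJ)/def2-SVP in the gas phase. Then comes a reaction energy of -57.5 kcal/mol in electronic energy between the separate, relaxed molecules of the two sides at M06-2X/def2-TZVP//B3LYP-D3(BJ)/def2-SVP in the gas phase. The remaining level has a reaction energy of -56.6 kcal/mol in electronic energy between the separate, relaxed molecules of the two sides at ωB97X-D/6-311+G(d,p)//B3LYP-D3(BJ)/def2-SVP in the gas phase.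

That leaves the shifts of the barrier against the geometry's own level. As for the dispersion term, at B3LYP-D3(BJ)/def2-SVP, in electronic energy, the D3(BJ) dispersion term lowers the barrier, counted from the separated molecules, by 7.3 kcal/mol. Going from B3LYP-D3(BJ)/def2-SVP to M06-2X/6-31G(d)//B3LYP-D3(BJ)/def2-SVP, in electronic energy in the gas phase, raises the barrier, counted from the separated molecules, by 3.2 kcal/mol. Going from B3LYP-D3(BJ)/def2-SVP to M06-2X/def2-TZVP//B3LYP-D3(BJ)/def2-SVP, in electronic energy in the gas phase, raises the barrier, counted from the separated molecules, by 5.6 kcal/mol. Going from B3LYP-D3(BJ)/def2-SVP to ωB97X-D/6-311+G(d,p)//B3LYP-D3(BJ)/def2-SVP, in electronic energy in the gas phase, raises the barrier, counted from the separated molecules, by 6.5 kcal/mol.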